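Start with what the drawing shows. The anion is a lone `[Br-:1]`. The cation `[CH3:6][CH2:5][N+:9](C)(C)C` has a nitrogen with a formal positive charge, N9, which bears three methyl groups and one ethyl group. C5 is the methylene carbon bonded to N9, and C6 is the methyl end next to it, which bears H6. For the names used below, partner A is `[Br-:1]`, which bears Br1, and partner B is `[CH3:6][CH2:5][N+:9](C)(C)C`, which bears H6, C5, C6 and N9.

Which bonds have to change? Br1-H6 forms, H6-C6 breaks and C5-N9 breaks. C6-C5 rises to a double bond. What leaves the scene is `Br`, `C=C` and the neutral amine `CN(C)C`.

What would one expect from these structures alone? The forecaster reasoned that the charged ammonium group would let go of its carbon reluctantly, and that it would make the neighbouring hydrogens acidic. It therefore expected the hydrogen to move toward the bromide while the bond to nitrogen stayed the less broken of the two. The forecaster pictured a clearly stretched bond from carbon to hydrogen, and it expected a bond from carbon to nitrogen that was only moderately lengthened. The forecaster thought bromide a weak and well-solvated base, so the climb was expected to be costly.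

How is the transition state arranged? Its shape is anti, and the optimised structure has an angle H6-C6-C5-N9 of 180° at the transition state and an angle Br1-H6-C6 of 168° at the transition state.

How long are the three changing bonds there? The saddle point shows 1.58 Å for Br1-H6 and 1.64 Å for H6-C6 and 2.46 Å for C5-N9 at the transition state. For reference, the path starts with an H6-C6 distance of 1.10 Å at the reactant end of the path and a C5-N9 distance of 1.52 Å. The blind forecast of 1.40 Å for H6-C6 at the transition state is 0.24 Å shorter than the calculated value. On the bond to nitrogen, the forecast of 1.85 Å for C5-N9 is 0.61 Å shorter than the calculated value.

How far has each bond come? A word on definitions is needed here: bond orders are Wiberg bond orders in the IAO basis and charges are IAO charges, at B3LYP-D3(BJ)/ma-def2-SVP (with p functions on hydrogen). In the calculation H6-C6 stands at 78% of its change in bond order at the transition state, and C5-N9 stands at 84% of its change in bond order. For the new bond, Br1-H6 stands at 73% of its change in bond order. As to which breaking bond has the advantage, the blind forecast that H6-C6 would be further along than C5-N9 at the transition state has the numbers leaning against it: they put C5-N9 ahead, though not by enough on every measure for a firm call. For the transfer of the hydrogen itself, along the path H6-C6 and Br1-H6 change together.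

Where between the two sides does this point lie? The saddle point is late, and the path runs in one stage.

How high is the climb? The convention comes beforehand: unless something else is named, an energy here is an electronic energy at ωB97M-V/def2-TZVP on geometries from B3LYP-D3(BJ)/ma-def2-SVP (with p functions on hydrogen) in a conductor-like polarizable continuum model of acetonitrile, and a barrier is counted from the separated molecules; the geometries were optimised in that medium too. The computed result is a 55.1 kcal/mol barrier in electronic energy above the separated molecules at ωB97M-V/def2-TZVP//B3LYP-D3(BJ)/ma-def2-SVP (with p functions on hydrogen) in a conductor-like polarizable continuum model of acetonitrile. The blind forecast of 30.0 kcal/mol for the barrier in electronic energy above the separated molecules at ωB97M-V/def2-TZVP//B3LYP-D3(BJ)/ma-def2-SVP (with p functions on hydrogen) in a conductor-like polarizable continuum model of acetonitrile lies 25.1 kcal/mol under the calculated value.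

What does it cost to bring each partner into shape? The 0.0 kcal/mol of electronic energy to distort partner A, the 87.4 kcal/mol of electronic energy to distort partner B and the electronic interaction energy of -36.4 kcal/mol between them add up to the barrier of 51.0 kcal/mol in electronic energy above the separated molecules at B3LYP-D3(BJ)/ma-def2-SVP (with p functions on hydrogen) in a conductor-like polarizable continuum model of acetonitrile.

Where does the step end? The products lie at a reaction energy of 49.5 kcal/mol in electronic energy between the separate, relaxed molecules of the two sides at ωB97M-V/def2-TZVP//B3LYP-D3(BJ)/ma-def2-SVP (with p functions on hydrogen) in a conductor-like polarizable continuum model of acetonitrile.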